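`C[Si:7](C)(C)[CH2:4][C:1](c1ccoc1)=[O:6]`

A: C1 is a carbonyl carbon. It carries the double-bonded O6, a furan ring joined through a ring carbon, and the methylene carbon C4. C4 in turn carries Si7, and Si7 bears three methyl groups.

B: And the step as drawn?

A: Here it is: `C[Si:7](C)(C)[CH2:4][C:1](c1ccoc1)=[O:6]>>C[Si:7](C)(C)[O:6][C:1](c1ccoc1)=[CH2:4]`. The step drawn here, read from left to right, is a 1,3-shift of a silyl group from carbon to oxygen.

B: Which bonds does the drawing change?

A: Si7-O6 forms and Si7-C4 breaks. C4-C1 rises to a double bond, and C1-O6 drops to a single bond. Silicon ends on O6, and C4 becomes a methylene end.

B: What would one expect from these structures alone?

A: The forecaster reasoned that a lone pair of O6 would attack silicon through its empty low-lying orbitals before Si7-C4 was released. The forecaster pictured a roughly pentacoordinate silicon bonded at once to C4 and O6. It expected Si7-O6 to change before Si7-C4.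

B: Where would that put the transition state?

A: The forecaster reasoned that a strongly exothermic step should pull it forward, and that the stretching of Si7-C4 should keep it from being very early; it judged the transition state central.

B: And the shape of the path?

A: The forecaster thought that bond formation and breaking would overlap smoothly around silicon, so it expected one continuous stage. The forecaster also judged the barrier in advance and named a figure.

B: On what footing do the numbers stand?

A: Barriers are counted from the minimum at the reactant end of the path; unless something else is named they are given in electronic energy, in the gas phase, at B3LYP-D3(BJ)/def2-SVP. Also, the bond orders are of Wiberg's kind, in the IAO basis.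

B: Take Si7-O6 and Si7-C4. Where do they stand low on the path?

A: At 2% of the stretch of the path in which the bonds change the electronic energy at B3LYP-D3(BJ)/def2-SVP in the gas phase is 14.2 kcal/mol above the minimum at the reactant end of the path, with Si7-O6 at 2.48 Å (bond order 0.08), Si7-C4 at 1.95 Å (0.78).

B: Where does the transition state lie?

A: The transition state comes at 54% of the stretch of the path in which the bonds change. The blind forecast that the transition state would be central holds: judged by how far the bond changes have come at the transition state, 54% on average (under 40% early, over 60% late), the transition state is central; the per cent of the stretch says where it lies on the way, which is another measure.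

B: Do Si7-O6 and Si7-C4 change together or one after the other?

A: The blind forecast that Si7-O6 would change before Si7-C4 along the path stays open: the calculation does not settle it.

B: And at the transition state itself?

A: Si7-C4 and Si7-O6 are about equally far along at the transition state. As for the profile as a whole, the blind forecast that the path would run in one stage holds: the path has a single stage.

B: How high is the barrier?

A: The calculation gives a 30.1 kcal/mol barrier in electronic energy above the minimum at the reactant end of the path at ωB97M-V/def2-TZVP//B3LYP-D3(BJ)/def2-SVP in the gas phase. The path's own figure is a 33.6 kcal/mol barrier in electronic energy above the minimum at the reactant end of the path at B3LYP-D3(BJ)/def2-SVP in the gas phase. The blind forecast of 28.0 kcal/mol for the barrier in electronic energy above the minimum at the reactant end of the path at B3LYP-D3(BJ)/def2-SVP in the gas phase was 5.6 kcal/mol too low.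

B: Follow Si7-O6 and Si7-C4 onward from the transition state. Where do they stand at the far side of the stretch?

A: At 99% of the stretch of the path in which the bonds change the electronic energy at B3LYP-D3(BJ)/def2-SVP in the gas phase is 13.7 kcal/mol above the minimum at the reactant end of the path, with Si7-O6 at 1.76 Å (bond order 0.69), Si7-C4 at 2.79 Å (0.03). The point at 99% of that stretch is not the path's end: its energy stands 20.4 kcal/mol above the minimum at the product end of the path. The step has a reaction energy in electronic energy between the minima at the two ends of the path at B3LYP-D3(BJ)/def2-SVP in the gas phase that comes to -6.7 kcal/mol.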